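`C/[N:2]=[N+:8](\C)[N-:3]C(=O)C(F)(F)F.CO[C:9](C)=[CH2:6]>>CO[C@@:9]1(C)[N:2](C)[N:8](C)[N:3](C(=O)C(F)(F)F)[CH2:6]1`

`C/[N:2]=[N+:8](\C)[N-:3]C(=O)C(F)(F)F.C[C:9](CC#N)=[CH2:6]>>C[N:2]1[N:8](C)[N:3](C(=O)C(F)(F)F)[CH2:6][C@@:9]1(C)CC#N`

Each of the two reactions drawn here, read from left to right, is a 1,3-dipolar cycloaddition of an azimine to an alkene.

The single change between the two structures lies on C9 of the alkene: the methoxy member carries a methoxy group there, bonded through its oxygen, and the cyanomethyl member carries a cyanomethyl group, bonded through a methylene carbon that bears the cyano group. C9 is an atom that gains a bond, so the varied group stands directly on a reacting atom.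

All else is common to both members. The azimine is a chain of three nitrogens, N2, N8 and N3, with a drawn double bond between N2 and N8. N2 bears a methyl group, the formally positive middle atom N8 bears another, and the formally negative N3 bears a trifluoroacetyl group. In the alkene, a terminal methylene carbon, C6, is doubly bonded to C9, which also holds a methyl group.

Two bonds form, N2-C9 and N3-C6, and none breaks. N2-N8 drops to a single bond, as does C9-C6, and the drawn product has no formal charges. Each product is a saturated five-membered ring of three adjacent nitrogens and two carbons, running N2, N8, N3, C6, C9. In that ring, C6 is a methylene carbon, and C9 holds its methyl group and the varied group.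

A gap is called only where it is larger than 1.0 kcal/mol; both members' barriers are counted from the separated molecules; no structure is optimised anew for the other kind of energy: geometries and harmonic frequencies are those of B3LYP-D3(BJ)/def2-SVP; the level and the medium stay the same throughout: B3LYP-D3(BJ)/def2-SVP, in the gas phase; to get the zero-point-corrected energy, the harmonic vibrations' zero-point energy is added to the electronic energy. Each member's transition state is the endo one; the exo paths are not compared here. Endo and exo go by the alkene's methyl group here, and not by the group that is varied.

In electronic energy, the methoxy member has a barrier of 7.8 kcal/mol and the cyanomethyl member one of 4.2 kcal/mol, a gap of 3.6 kcal/mol with the cyanomethyl member as the lower.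

The methoxy member comes to a barrier of 9.2 kcal/mol in the zero-point-corrected energy, the cyanomethyl member to one of 5.9 kcal/mol: the cyanomethyl member has the lower one, by 3.3 kcal/mol.

Going from electronic energy to the zero-point-corrected energy, the barrier of the methoxy member moves by +1.4 kcal/mol, that of the cyanomethyl member by +1.7 kcal/mol; taken as the cyanomethyl member's barrier less the methoxy member's, the gap is -3.6 kcal/mol in electronic energy and -3.3 kcal/mol in the zero-point-corrected energy, a move of 0.3 kcal/mol.

Over 189 counted pairs, made of 162 reactions of this class, by size, the median move is 1.7 kcal/mol for a barrier and 0.2 kcal/mol for a gap, and eight gaps of ten move by 0.4 kcal/mol or less; the order that is called in electronic energy, in 117 pairs, stands in the zero-point-corrected energy in 112, is turned round in none and is too close to call in 5; the count holds this pair too.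

When a further pair of the class is taken up, the estimate of the gap in the zero-point-corrected energy is the gap in electronic energy, to within 0.4 kcal/mol in eight cases of ten; against a gap's 0.2 kcal/mol, a barrier's own median move is 1.7 kcal/mol: twice as much or more; none of these numbers says how accurate the harmonic treatment is.

Here the gap moves by 0.3 kcal/mol and so lies within the 0.4 kcal/mol that eight of ten keep; and the order stands: the lower barrier is the cyanomethyl member's in electronic energy and in the zero-point-corrected energy.

How often such an estimate holds was counted on some computed cases of the class; for further cases it may hold less often.

Outside that comparison, on the same geometries, the more reliable ωB97M-V/def2-TZVP gives electronic barriers of 17.8 kcal/mol for the methoxy member and 13.4 kcal/mol for the cyanomethyl member.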